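`C=C[N:8]=[N+:6]=[N-:9].CC(=O)[C:1](C)=[CH2:7]>>C=C[N:8]1[N:6]=[N:9][C@@:1](C)(C(C)=O)[CH2:7]1`

`C=C[N:8]=[N+:6]=[N-:9].CCO[C:1](C)=[CH2:7]>>C=C[N:8]1[N:6]=[N:9][C@@:1](C)(OCC)[CH2:7]1`

Read from left to right, both reactions drawn here are of one class: each is a 1,3-dipolar cycloaddition of an azide to an alkene.

Same in both: the azide partner is vinyl azide, a chain of three nitrogens, N8, N6 and N9, drawn with a positive charge on N6 and a negative charge on N9. The vinyl group sits on N8, and N9 is the free end. Also the same: the alkene partner has a methylene end, C7, double-bonded to C1, and C1 bears a methyl group. Two bonds form in each reaction, N8-C7 and N9-C1. Nothing breaks as drawn: N8-N6 drops to a single bond, and C7-C1 drops to a single bond.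

Now the one change, which sits directly on C1, an atom that gains a bond. In the acetyl member, C1 carries an acetyl group, attached through its carbonyl carbon. In the ethoxy member, C1 carries an ethoxy group, attached through its oxygen.

Each product is an uncharged five-membered ring made of N8, N6, N9, C1 and C7, with a double bond between N6 and N9. The vinyl group is still on N8. C1 ends up with four non-hydrogen neighbours: N9, C7, the methyl group and the acetyl or ethoxy group.

Both kinds of energy are computed on one set of geometries, optimised at B3LYP-D3(BJ)/def2-SVP, with the harmonic frequencies from there; the level and the medium stay the same throughout: B3LYP-D3(BJ)/def2-SVP, in the gas phase; both members' barriers are counted from the separated molecules; gaps of 1.0 kcal/mol or less are left uncalled; the zero-point-corrected energy is the electronic energy plus the zero-point energy of the harmonic vibrations.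

The acetyl member's barrier stands at 11.9 kcal/mol and the ethoxy member's at 19.0 kcal/mol in electronic energy; the acetyl member's is the lower by 7.1 kcal/mol.

The barriers in the zero-point-corrected energy are 12.9 kcal/mol for the acetyl member and 19.8 kcal/mol for the ethoxy member; the acetyl member's is the lower by 6.9 kcal/mol.

The change from electronic energy to the zero-point-corrected energy moves the acetyl member's barrier by +1.0 kcal/mol and the ethoxy member's by +0.8 kcal/mol: the gap (the ethoxy member's barrier less the acetyl member's) goes from +7.1 kcal/mol to +6.9 kcal/mol and so moves by 0.2 kcal/mol.

For the 837 pairs counted in this class, which 758 reactions make up, a single barrier moves by a median of 1.2 kcal/mol, the gap of a pair by a median of 0.1 kcal/mol, signs left aside; eight of ten gaps stay within 0.2 kcal/mol; the order that is called in electronic energy, in 487 pairs, stands in the zero-point-corrected energy in 466, is turned round in none and is too close to call in 21; this pair is one of those counted.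

With a further pair of the class in view, take the gap in electronic energy as the estimate of the gap in the zero-point-corrected energy, usually to within 0.2 kcal/mol; a barrier by itself moves by 1.2 kcal/mol in the median, at least twice as far as a gap (0.1 kcal/mol); these numbers are on the change of the kind of energy alone, not on how true the harmonic treatment is.

For this pair the gap's move is 0.2 kcal/mol: within the 0.2 kcal/mol that covers eight cases of ten; and the order stands: the lower barrier is the acetyl member's in electronic energy and in the zero-point-corrected energy.

How often such an estimate holds was counted on some computed cases of the class; for further cases it may hold less often.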